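`[BH3-:7][NH3+:4].COC[C:6](c1ccc(F)cc1)=[O:3]>>[BH2:7][NH2:4].COC[C@@H:6](c1ccc(F)cc1)[OH:3]`

`[BH3-:7][NH3+:4].COC[C:6](c1ccc(Br)cc1)=[O:3]>>[BH2:7][NH2:4].COC[C@H:6](c1ccc(Br)cc1)[OH:3]`

The pair shown is made of two reactions of a single class: from left to right as drawn, a transfer of two hydrogens from an amine borane to a carbonyl group each time.

The single change between the two structures is the group on C6: a 4-fluorophenyl group in the 4-fluorophenyl member, a 4-bromophenyl group in the 4-bromophenyl member. In each member the left-hand side holds two molecules: the amine borane, in which B7 carries a formal negative charge, N4 a formal positive charge, and each of them three hydrogens, and a ketone whose carbonyl carbon C6 bears the aryl group and a methoxymethyl group. The right-hand side holds a neutral molecule with two hydrogens on each of B7 and N4, and an alcohol in which C6 carries the aryl group, the methoxymethyl group, the former H7 and the hydroxyl oxygen O3. The bonds H4-O3 and H7-C6 stand on the right-hand side alone; H4-N4 and B7-H7 stand on the left-hand side alone. C6-O3, double on the left, drops to a single bond. The changed group is bonded directly to C6, an atom whose bonds change, on both sides of each reaction. Its halogen lies further off, para to the ring carbon bonded to C6.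

Two reaction energies within 1.0 kcal/mol of each other are too close to call; otherwise the more negative one is named as the lower; reactants and products keep their gas-phase structures, and the solvent model is applied to these in a single-point calculation; both reaction energies are defined alike: the difference between the separate, relaxed molecules of the two sides, with the left-hand side subtracted; only the medium changes; the reaction energies stay electronic and at B3LYP-D3(BJ)/def2-SVP. The 4-fluorophenyl member's reaction energy in the gas phase amounts to -17.6 kcal/mol, the 4-bromophenyl member's to -19.5 kcal/mol: a difference of 1.9 kcal/mol, and the 4-bromophenyl member lies lower. In a conductor-like polarizable continuum model of toluene the 4-fluorophenyl member shows a reaction energy of -11.9 kcal/mol, the 4-bromophenyl member one of -13.5 kcal/mol: the 4-bromophenyl member is lower in reaction energy by 1.6 kcal/mol. On paper, the 4-bromophenyl member's reaction forwards and the 4-fluorophenyl member's backwards add up to an exchange, whose energy is the 4-bromophenyl member's reaction energy less the 4-fluorophenyl member's. As the medium changes, the 4-fluorophenyl member's reaction energy shifts by +5.7 kcal/mol, the 4-bromophenyl member's by +6.0 kcal/mol; with its sign, the difference is -1.9 kcal/mol before and -1.6 kcal/mol after the change, 0.3 kcal/mol apart. In this class, where 271 pairs of 249 reactions are counted, 0.4 kcal/mol is the median size of a difference's change, 5.8 kcal/mol that of a reaction energy's shift; in eight pairs out of ten the change is 0.7 kcal/mol or less; of 198 pairs with a lower member in the gas phase, that member is still the lower in the conductor-like model of toluene in 190, the other one in none, and the call is too close in 8; this pair was itself counted. In the case of one more pair from this class, the difference in the conductor-like model of toluene can be put equal to the one in the gas phase, a rule that is off by 0.7 kcal/mol or less eight times out of ten; in 190 of the 198 ranked pairs the lower member stays the same; one reaction energy alone shifts by 5.8 kcal/mol in the median, at least double the 0.4 kcal/mol of a difference; the counts compare one setting with the other and give no verdict on the continuum model. In this pair the difference changes by 0.3 kcal/mol, within the rule's 0.7 kcal/mol; the 4-bromophenyl member stays the lower member, in the gas phase and in the conductor-like model of toluene.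

How often such an estimate holds was counted on some computed cases of the class; for further cases it may hold less often.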